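`COC[C@]1(C(=O)OC)C[C@:6]2(C)[N:7]=[N:8][C@H:2]1[N:3]=[N:9]2>>COC[C@]1(C(=O)OC)C[C:6](C)=[N:7][N:8]=[CH:2]1.[N:3]#[N:9]`

`CC[C@@]1(C(=O)OC)C[C@@:6]2(C)[N:7]=[N:8][C@@H:2]1[N:3]=[N:9]2>>CC[C@@]1(C(=O)OC)C[C:6](C)=[N:7][N:8]=[CH:2]1.[N:3]#[N:9]`

Read from left to right, both reactions drawn here are of one class: each is a retro-Diels-Alder loss of dinitrogen from the bridged adduct of an azine and an alkene or allene.

One group is all that separates the two structures: the methoxymethyl member has a methoxymethyl group on the quaternary ring carbon, and the ethyl member has an ethyl group on that same carbon. Both groups join the ring through a methylene. Past that methylene, the methoxymethyl member has an oxygen bearing a methyl group, and the ethyl member has a methyl group. Now the shared skeleton. Each reactant is bridged, with bridgeheads C2 and C6 linked by three two-atom bridges. N7 and N8, joined by a double bond, make one bridge, and N3 and N9, also joined by a double bond, make another. The third bridge is the quaternary carbon plus a ring methylene. C6 bears a methyl group, C2 bears a hydrogen, and the quaternary carbon also bears the methyl ester group. In both reactions C6-N9 breaks and N3-C2 breaks. N3 and N9 leave as dinitrogen, and N9-N3 becomes a triple bond. C6-N7 rises to a double bond, C2-N8 rises to a double bond, and N8-N7 drops to a single bond. The changed group sits next to a reacting atom: the quaternary carbon that bears it is bonded directly to C2, and the ring methylene stands between that carbon and C6. The products of each reaction are dinitrogen and one ring compound. That ring has six atoms, four carbons and two nitrogens, and its quaternary carbon still bears the changed group and the ester.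

The geometries come from B3LYP-D3(BJ)/def2-SVP for both kinds of energy, the harmonic frequencies from the same level; gaps of 1.0 kcal/mol or less are left uncalled; a barrier means, for both members, the height above the reactant at its lowest located minimum; the barriers are given at B3LYP-D3(BJ)/def2-SVP, in the gas phase, all of them; the free energies are for 298.15 K, each molecule taken as an ideal gas at 1 atm.

The methoxymethyl member's barrier stands at 10.1 kcal/mol and the ethyl member's at 9.4 kcal/mol in electronic energy: 0.7 kcal/mol apart, and so too close to call.

The barriers in free energy are 8.3 kcal/mol for the methoxymethyl member and 7.2 kcal/mol for the ethyl member: the two lie 1.1 kcal/mol apart, and the ethyl member has the lower barrier.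

From electronic energy to free energy the methoxymethyl member's barrier moves by -1.8 kcal/mol and the ethyl member's by -2.2 kcal/mol; the gap between the two, counted as the ethyl member's barrier less the methoxymethyl member's, changes from -0.7 kcal/mol to -1.1 kcal/mol, by 0.4 kcal/mol.

Over 416 counted pairs, made of 385 reactions of this class, barriers move by 2.2 kcal/mol in the median, gaps by 0.1 kcal/mol, each taken without its sign; in eight of ten pairs the gap moves by 0.3 kcal/mol at most; taken over the 71 pairs whose gap is called in electronic energy: the same order in free energy in 44, the other order in none, too close to call in 27; this pair is among those counted.

Where a further pair of the class comes in, the gap in electronic energy stands for the gap in free energy, give or take 0.3 kcal/mol in eight cases of ten; a single barrier is another matter: its median move, 2.2 kcal/mol, is at least twice the gap's, 0.1 kcal/mol; these numbers are on the change of the kind of energy alone, not on how true the harmonic treatment is.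

For this pair the gap's move is 0.4 kcal/mol: beyond the 0.3 kcal/mol that covers eight cases of ten; too close to call in electronic energy, the pair's order is called in free energy: the ethyl member has the lower barrier.

How often such an estimate holds was counted on some computed cases of the class; for further cases it may hold less often.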